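What the forecaster could see: the drawn structures and which bonds change. What it could not see: any number from the calculation. The step as drawn, for my own later reading: `CO[C:2]1=[C:1](Cl)[C:9](=[O:5])[C:7](=[O:6])[N:4]1C>>CO/[C:2]([C:1](Cl)=[C:9]=[O:5])=[N:4]\C.[C-:7]#[O+:6]`.

As drawn, from left to right, this step is a loss of carbon monoxide from a pyrrole-2,3-dione to an imidoylketene.

Reading the drawing comes next. The reactant ring has five atoms: N4, C2, C1, C9 and C7. C2 carries the methoxy group, C1 the chlorine and N4 the methyl group. C9 bears O5 and C7 bears O6, both as carbonyl oxygens, and C9 and C7 are neighbours in the ring. C2 and C1 share the ring double bond. C7 is joined to N4, C9 and O6, and all of its ties to the rest of the molecule have to go. Two bonds break, N4-C7 and C7-C9, and C7 leaves with O6 as carbon monoxide. What stays behind is the open chain `C/[N:4]=[C:2](\OC)[C:1](Cl)=[C:9]=[O:5]`. In that chain N4-C2 rises to a double bond, C9-C1 rises to a double bond and C1-C2 drops to a single bond. C9 keeps O5 and ends up as the ketene carbon, N4 keeps its methyl group, and C2 keeps its methoxy group.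

Three questions to carry along: how long the two breaking bonds are at the transition state, what that transition state looks like, and how high the climb is.

The forecaster argued that C7-C9 joined two electron-poor carbonyl carbons. It thought that N4-C7 was an amide bond with partial double-bond character from the nitrogen lone pair. It concluded that C7-C9 would be the weaker bond. From the structures one would then expect C7-C9 to be strongly stretched at the transition state and N4-C7 to be only moderately stretched. On the energy, the forecaster reasoned that two ring bonds were being traded for a strong triple bond plus two new double bonds. It still expected a barrier to stand in the way. The forecaster pictured a transition state with partly broken bonds beside partly formed new ones, and it concluded that the saddle point would be central.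

Over to the calculation. The path has a saddle point with a single imaginary frequency of 200i cm-1, and the path runs in one stage.

Start with the bond to nitrogen. The ring has N4-C7 measuring 1.39 Å at the reactant end of the path, and the saddle point has N4-C7 measuring 2.19 Å at the transition state. The forecast of 1.72 Å for N4-C7 proved 0.47 Å too short.

Same question for the bond between the two carbonyl carbons. The calculation shows C7-C9 measuring 1.57 Å at the reactant end of the path, and the optimised saddle point has C7-C9 measuring 2.26 Å at the transition state. The forecast of 2.05 Å for C7-C9 proved 0.21 Å too short.

Lengths give the geometry, so bonding and charge come next. A note for later: charges are IAO charges and bond orders are Wiberg bond orders in the IAO basis, at B3LYP-D3(BJ)/def2-SVP. For the two breaking bonds, the bond order of N4-C7 at the transition state, 0.25, and that of C7-C9, 0.23, are about the same. Along the chain that stays behind, the saddle point has N4-C2 with a bond order of 1.66 at the transition state, C9-C1 with a bond order of 1.50 and C1-C2 with a bond order of 1.07. For the two carbonyl groups I note C7-O6 with a bond order of 2.37 and C9-O5 with a bond order of 2.00.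

Charges go atom by atom, each with its two ends in view. For the nitrogen I note a charge of -0.17 e on N4 at the reactant end of the path and a charge of -0.28 e on N4 at the transition state. The carbon that leaves has a charge of 0.38 e on C7 at the reactant end of the path and a charge of 0.19 e on C7 at the transition state. The ketene carbon has a charge of 0.30 e on C9 at the reactant end of the path and a charge of 0.42 e on C9 at the transition state.

Next, the motion that carries the molecule over the saddle point. N4-C7 makes up 41% of the stretching of the two breaking bonds in the imaginary mode, and C7-C9 makes up 59% of the stretching of the two breaking bonds in the imaginary mode.

How far have the breaking bonds come? N4-C7 has made 79% of its change in bond order at the transition state, and C7-C9 has made 73% of its change in bond order. On average the two breaking bonds stand at 76% of their change in bond order, with a synchronicity of 0.96 at the transition state. The blind forecast that the transition state would be central does not hold: the saddle point is late.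

Final question, the energy. Here the level is ωB97M-V/def2-TZVP//B3LYP-D3(BJ)/def2-SVP in the gas phase, energies are told in enthalpy and a barrier is measured from the minimum at the reactant end of the path, save where something else is named. Going from the ring to the open chain plus carbon monoxide comes to a 32.0 kcal/mol reaction energy at ωB97M-V/def2-TZVP//B3LYP-D3(BJ)/def2-SVP in the gas phase, in enthalpy, between the minima at the two ends of the path. The climb to the saddle point is a barrier of 44.4 kcal/mol at ωB97M-V/def2-TZVP//B3LYP-D3(BJ)/def2-SVP in the gas phase, in enthalpy, above the minimum at the reactant end of the path. The blind forecast of 34.0 kcal/mol for the barrier in enthalpy above the minimum at the reactant end of the path at ωB97M-V/def2-TZVP//B3LYP-D3(BJ)/def2-SVP in the gas phase proved 10.4 kcal/mol too low.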